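The forecaster could see the structures, the bonds that change, the level and the medium; it could see no number of the calculation. The step as drawn is `COC(=O)[c:4]1o[cH:2][cH:3][cH:1]1.C1CC([CH:5]=[O:9])C1>>COC(=O)[C@@:4]12O[C@@H:2]([CH:3]=[CH:1]1)[O:9][C@H:5]2C1CCC1`. The step drawn here, read from left to right, is a hetero-Diels-Alder reaction of a diene with a heterodienophile. Partner A is `COC(=O)[c:4]1[cH:1][cH:3][cH:2]o1`, which bears C1, C2, C3 and C4, and partner B is `[O:9]=[CH:5]C1CCC1`, which bears C5 and O9.

The structures show a five-membered ring in which C4 and C2 are the two carbons joined to the ring oxygen. C4 bears the ester group. C5 bears the cyclobutyl group and is double-bonded to O9. Two bonds form, C4-C5 and C2-O9, and a bridged bicyclic product results. In the drawing, C1-C3 rises to a double bond, while C4-C1, C3-C2 and C5-O9 each drop to a single bond. The transition state is endo, and its reacting atoms form a ring of six atoms.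

The forecaster reasoned that engaging C4 and C2 would cost the five-membered ring its stabilisation. It reasoned that the ester group would weaken the donor role of the diene. The forecaster judged the aldehyde a reluctant dienophile without acid activation. The oxygen was thought to be a poor terminus for bond formation. The entropy cost of joining two molecules should add to the free energy barrier. For the new bonds, the forecaster expected the best overlap in C4-C5. C2-O9 should stay the longer bond at the transition state on account of the electronegative oxygen. The forecaster reasoned that giving up the ring's stabilisation for at best a modest gain in energy would leave the transition state central.

Now the calculation: energies are given in free energy (low modes after Grimme, 1 atm) at ωB97M-V/def2-TZVP//B3LYP-D3(BJ)/def2-SVP in the gas phase and a barrier is counted from the separated molecules, unless something else is named. The climb from the two partners comes out as a barrier that comes to 40.1 kcal/mol in free energy (low modes after Grimme, 1 atm) above the separated molecules at ωB97M-V/def2-TZVP//B3LYP-D3(BJ)/def2-SVP in the gas phase. The blind forecast of 38.0 kcal/mol for the barrier in free energy (low modes after Grimme, 1 atm) above the separated molecules at ωB97M-V/def2-TZVP//B3LYP-D3(BJ)/def2-SVP in the gas phase proved 2.1 kcal/mol too low.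

The optimised structure of the transition state has a C4-C5 distance of 1.90 Å at the transition state. The forecast of 2.05 Å for C4-C5 proved 0.15 Å too long, which counts as a hit. The second new bond appears in the same structure with a C2-O9 distance of 1.89 Å. The forecast of 2.35 Å for C2-O9 proved 0.46 Å too long.

How far have the bonds come at this point? Bond orders are Wiberg bond orders in the IAO basis and charges are IAO charges, at B3LYP-D3(BJ)/def2-SVP. The new bonds stand at C4-C5 with a bond order of 0.56 at the transition state and C2-O9 with a bond order of 0.44. Within the old ring the calculation has C1-C3 with a bond order of 1.65, C4-C1 with a bond order of 1.16 and C3-C2 with a bond order of 1.19, and the carbonyl shows C5-O9 with a bond order of 1.31. C4-C5 has made 61% of its change in bond order, and C2-O9 has made 49% of its change in bond order. The two forming bonds have made 55% of their change in bond order on average, with a synchronicity of 0.89 at the transition state. Partner A has given up 0.22 e of charge at the transition state, and partner B has taken up 0.22 e of charge at the transition state. Along the path the bonds change in one stage. The blind forecast that the transition state would be central holds: the transition state is central.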